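`Fc1cccc([C:1]#[CH:7])c1.C[S:6][OH:8]`

How far has H8 travelled from O8 towards C1 at the saddle point? I start with the drawing, and I read it before anything else: `Fc1cccc([C:1]#[CH:7])c1.C[S:6][OH:8]>>C[S@:6](/[CH:7]=[CH:1]/c1cccc(F)c1)=[O:8]`. As drawn, from left to right, this step is a syn addition of a sulfenic acid to an alkyne over five centres, giving the vinyl sulfoxide. Partner A is `[CH:7]#[C:1]c1cccc(F)c1`, which bears C1 and C7, and partner B is `C[S:6][OH:8]`, which bears H8, S6 and O8.

Now I list what must change. Two bonds form: C1-H8 and C7-S6. One bond breaks: O8-H8. So H8 moves from oxygen to carbon, and S6 attaches to C7. C1 bears the aryl ring with its fluorine. C7 bears its own hydrogen. S6 bears a methyl group. That gives me three questions. Do O8-H8 and C1-H8 change in step? Which partner gives up charge? What does it cost to bend each partner into shape?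

I go to the saddle point. It has a single imaginary frequency of 685i cm-1. The optimised structure has lengths of 1.49 Å for C1-H8 and 2.32 Å for C7-S6 and 1.14 Å for O8-H8 at the transition state. O8-H8 began at an O8-H8 distance of 0.97 Å at the reactant end of the path. C1-H8 ends at a C1-H8 distance of 1.10 Å at the product end of the path.

I want progress on one common scale, so I turn to bond orders. The bond orders are of Wiberg's kind, in the IAO basis and the charges are IAO charges, at B3LYP-D3(BJ)/def2-SVP. I take the two bonds of H8. O8-H8 stands at 35% of its change in bond order at the transition state, and C1-H8 stands at 34% of its change in bond order. At the transition state, O8-H8 and C1-H8 are about equally far along, and along the path O8-H8 and C1-H8 change together. The sulfur bond I take on its own. C7-S6 stands at 48% of its change in bond order at the transition state. And the whole? The three forming and breaking bonds have made 39% of their change in bond order on average, and the transition state is early. Along the path the bonds change in one stage.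

What stretches in the imaginary mode? Of the stretching of the three forming and breaking bonds in the imaginary mode, C1-H8 makes up 59%. Of the stretching of the three forming and breaking bonds in the imaginary mode, O8-H8 makes up 39%.

Now charge. Partner B has given up 0.20 e of charge at the transition state, and partner A has taken up 0.20 e of charge at the transition state. I check where it lands. On C1 I find -0.02 e on C1 at the reactant end of the path, then -0.18 e on C1 at the transition state. On S6 I find 0.33 e on S6 at the reactant end of the path, then 0.65 e on S6 at the transition state.

Now the height. Unless something else is named, an energy here is an electronic energy at ωB97X-D/def2-TZVP on geometries from B3LYP-D3(BJ)/def2-SVP in the gas phase and a barrier is counted from the complex of the two partners. The calculation gives a barrier that comes to 20.4 kcal/mol in electronic energy above the complex of the two partners at ωB97X-D/def2-TZVP//B3LYP-D3(BJ)/def2-SVP in the gas phase.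

Now the price of bending. The 19.3 kcal/mol of electronic energy to distort partner A, the 16.1 kcal/mol of electronic energy to distort partner B and the electronic interaction energy of -26.1 kcal/mol between them add up to the barrier of 9.3 kcal/mol in electronic energy above the separated molecules at B3LYP-D3(BJ)/def2-SVP in the gas phase.

Where does the step end? It ends with a -27.0 kcal/mol reaction energy in electronic energy between the minima at the two ends of the path at ωB97X-D/def2-TZVP//B3LYP-D3(BJ)/def2-SVP in the gas phase.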